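What does it cost to make the one new bond of this step?

The step as drawn: `c1cc(c(C(C)(C)C)cc1)OCC(=O)N(c1c(cc(c[c:9]1)O)C(F)(F)F)C[CH:7]=[CH2:2]>>c1c(C(F)(F)F)c2[c:9](cc1O)[CH2:2][CH:7]CN2C(COc1ccccc1C(C)(C)C)=O`

The reaction is a six-membered ring closure by an aryl radical onto an allyl group.

What has to change? On the left C9 is a ring carbon with the unpaired electron, next to the ring carbon that bears the nitrogen. That nitrogen carries a carbonyl group and the allyl group, whose inner alkene carbon is C7 and whose terminal methylene is C2. C2-C9 forms, and C2-C7 becomes single. On the right C7 carries the unpaired electron. The trifluoromethyl and hydroxyl groups stand on ring carbons two bonds from C9, so neither is on a direct neighbour of the radical centre.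

How close are C2 and C9 at the transition state, and how long is the alkene bond there? The calculation places the two carbons at a C2-C9 distance of 2.33 Å at the saddle, against a C2-C9 distance of 1.51 Å in the path's last minimum. The alkene bond shows C2-C7 measuring 1.32 Å at the start of the path, beside C2-C7 measuring 1.35 Å at the saddle point.

What does reaching that structure cost in energy? The origin of geometries and energies is a neural network potential, OrbMol v2. From here on, the zero is the reactant-side minimum, with gas-phase electronic energy. The climb comes out as a 4.3 kcal/mol barrier. And where does the step finish? Its balance is a -38.5 kcal/mol reaction energy between the path's two minima. The barrier rests on a single starting conformer. The potential aims to copy ωB97M-V/def2-TZVPD.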